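Start with the bonds to be made and broken, and look for them on the labelled atoms of this reaction: `Cc1cc(-c2cccc(Cl)c2)c[c:5]([N:4]=[N+:2]=[N-:7])[n:6]1>>Cc1cc(-c2cccc(Cl)c2)c[c:5]2[n:4][n:2][n:7][n:6]12`. As drawn, from left to right, this step is an azide-tetrazole ring closure.

Which bond has to be made? You need one, N6-N7, and the drawing shows no bond that breaks. Now, what do you start from? The reactant has a six-membered ring with one ring nitrogen, N6, and five ring carbons. C5 is one of the two carbons joined to N6, and it carries the azide chain: C5 is bonded to N4, N4 to N2, and N2 to the end atom N7. As drawn, N2 has a formal positive charge and N7 a formal negative one. What sits elsewhere on the ring? The other carbon joined to N6 bears a methyl group, and the carbon opposite N6 bears a phenyl ring with a chlorine meta to the link. N6 itself has its two ring neighbours and nothing further, and N7 is bonded to N2 alone.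

And the product? New in it is a five-membered ring of C5, N4, N2, N7 and N6, fused to the six-membered ring along C5-N6. C5-N4 gains double-bond character. N6 now bears three neighbours, with N7 as the new one, and the formal charges on N2 and N7 are gone.

Both barriers are electronic energies in the gas phase, counted from the reactant at its lowest located minimum, on geometries from B3LYP-D3(BJ)/def2-SVP. At M06-2X/def2-TZVP this step's barrier is 23.1 kcal/mol, at ωB97M-V/def2-TZVP 19.7 kcal/mol: a move by -3.4 kcal/mol. Of its class 430 steps are computed alike: for them that move has a median of -3.4 kcal/mol, and eight of ten lie between -3.6 kcal/mol and -2.9 kcal/mol: this step lies inside that span. For a next step computed alike, put the ωB97M-V/def2-TZVP barrier at the M06-2X/def2-TZVP barrier plus the class's median, allowance 0.5 kcal/mol: no fewer than eight of ten counted steps lay within the allowance. The bare distance between this step's two barriers is 3.4 kcal/mol; counting the median in, the sum is 19.7 kcal/mol, the distance 0.0 kcal/mol: within the allowance. None of the 430 steps counted is this step.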